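`C[O:7][C:4](=O)[CH:8](C)[C:2]#N`

What stays the same in both reactions is the skeleton of the change, so let us draw that on the board. We start from an ester in which C8 carries a methyl group, the ester carbon C4 and the cyano group through its carbon C2. The methoxy oxygen O7 moves from C4 to C2. In the same step O7-C2 forms, C4-O7 breaks, C8-C2 breaks, and C8-C4 rises to a double bond. The reacting atoms O7, C4, C8 and C2 form a ring of four atoms at the transition state. Both reactions give `C[O:7][C:2]#N`.

Now the one change. The hydrogen member starts from `C[O:7][C:4](=O)[CH:8](C)[C:2]#N` and ends with `C[CH:8]=[C:4]=O` as its second product. The methyl member starts from `C[O:7][C:4](=O)[C:8](C)(C)[C:2]#N` and ends with `C[C:8](C)=[C:4]=O`. The varied group stands on C8, which is itself a reacting atom: it is an end of the breaking bond C8-C2 and of C8-C4. We have two questions for the board. What does this group do to the barrier? And what do we find at each transition state?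

We begin with the energies: the level is ωB97M-V/def2-TZVP//B3LYP-D3(BJ)/def2-SVP in the gas phase and the energies are given in electronic energy, unless something else is named; a barrier is counted from the minimum at the reactant end of the path. On that footing, going from the hydrogen member to the methyl member lowers the barrier in electronic energy above the minimum at the reactant end of the path at ωB97M-V/def2-TZVP//B3LYP-D3(BJ)/def2-SVP in the gas phase by 1.2 kcal/mol, from 86.0 kcal/mol to 84.8 kcal/mol.

Now we look at each transition state in turn, and we need one convention for that: by bond order is meant the Wiberg bond order in the IAO basis, by charge the IAO charge, at B3LYP-D3(BJ)/def2-SVP. The bond to ask about comes straight from the varied carbon, C8-C2. How does it stand against the new bond to C2? At the transition state of the hydrogen member, C8-C2 is less advanced than O7-C2, and O7-C2 is further along than C8-C2 at the transition state of the methyl member. How does it stand against the other breaking bond? At the transition state of the hydrogen member, C4-O7 is further along than C8-C2, and at the transition state of the methyl member, C8-C2 is less advanced than C4-O7.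

Where along the path do these saddle points lie? The transition state is central in both members. Let us put the two structures side by side around the ring: the two members are about the same in the O7-C2 distance, the C8-C2 distance, the C4-O7 distance, the charge on C2, the charge on C4 and the charge on O7, all at the transition state.

That leaves C8, the carbon that carries the change. The charge on C8 at the transition state of the hydrogen member, -0.20 e, is more negative than that at the transition state of the methyl member, -0.05 e.

And where does the step end? The reaction energy in electronic energy between the minima at the two ends of the path at ωB97M-V/def2-TZVP//B3LYP-D3(BJ)/def2-SVP in the gas phase for the hydrogen member, 50.2 kcal/mol, and that for the methyl member, 50.5 kcal/mol, are about the same.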